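A: Take `CC(C)/[N:7]=[C:1](\C)[N-:9][N+:6]#[C:3]c1ccc(F)cc1>>CC(C)[n:7]1[c:1](C)[n:9][n:6][c:3]1-c1ccc(F)cc1`. The one bond drawn as new is C3-N7, and no bond is drawn as broken outright.

B: What does each of those atoms carry?

A: C3 bears the fluorophenyl ring and is triply bonded to N6, which has the formal plus charge. N7 bears the isopropyl group and is doubly bonded to C1. C1 bears a methyl group and N9, which has the formal minus charge, and N9 is joined to N6.

B: So the chain already runs from N7 through C1, N9 and N6 to C3.

A: Yes, and C3-N7 joins its two ends. The product as drawn holds a five-membered ring of three nitrogens and two carbons, and both formal charges are gone.

B: What becomes of the multiple bonds?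

A: In one drawing of the ring, C1-N7 drops to a single bond and N9-C1 rises to a double bond, while C3-N6 is drawn double in place of triple.

A: The step drawn here, read from left to right, is a ring closure of an N-imidoyl nitrile imine to a 4H-1,2,4-triazole.

B: Where was the geometry found, and what was done at the other levels?

A: The saddle point and the minima on both sides were optimised at B3LYP-D3(BJ)/def2-SVP in gas phase. Every other level is a single point on those structures.

B: Two questions stay open, then. How high is the barrier at each level, and how far does each number stand from the one at the geometry's own level?

A: To start with, here the level is B3LYP-D3(BJ)/def2-SVP in the gas phase, energies are told in electronic energy and a barrier is measured from the reactant at its lowest located minimum, save where something else is named. On that footing the ring closure has to pass a 4.3 kcal/mol barrier above the reactant at its lowest located minimum, in electronic energy at B3LYP-D3(BJ)/def2-SVP in the gas phase.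

B: And the first single point?

A: For the closing of the ring it brings a 5.4 kcal/mol barrier above the reactant at its lowest located minimum, in electronic energy at B3LYP/6-31G(d)//B3LYP-D3(BJ)/def2-SVP in the gas phase.

B: And the three levels still open?

A: The series begins with a 5.0 kcal/mol barrier above the reactant at its lowest located minimum, in electronic energy at M06-2X/6-31G(d)//B3LYP-D3(BJ)/def2-SVP in the gas phase. Next in it stands a 5.1 kcal/mol barrier above the reactant at its lowest located minimum, in electronic energy at M06-2X/6-311+G(d,p)//B3LYP-D3(BJ)/def2-SVP in the gas phase. The series closes with a 5.8 kcal/mol barrier above the reactant at its lowest located minimum, in electronic energy at M06-2X/def2-TZVP//B3LYP-D3(BJ)/def2-SVP in the gas phase.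

B: Now the reaction energies, in the same order of levels.

A: The step starts from a reaction energy of -53.1 kcal/mol between the reactant and the product, each at its lowest located minimum, in electronic energy at B3LYP-D3(BJ)/def2-SVP in the gas phase. The first single point brings a reaction energy of -51.0 kcal/mol between the reactant and the product, each at its lowest located minimum, in electronic energy at B3LYP/6-31G(d)//B3LYP-D3(BJ)/def2-SVP in the gas phase. The series of three opens with a reaction energy of -60.7 kcal/mol between the reactant and the product, each at its lowest located minimum, in electronic energy at M06-2X/6-31G(d)//B3LYP-D3(BJ)/def2-SVP in the gas phase. Its second member brings a reaction energy of -59.0 kcal/mol between the reactant and the product, each at its lowest located minimum, in electronic energy at M06-2X/6-311+G(d,p)//B3LYP-D3(BJ)/def2-SVP in the gas phase. Its third brings a reaction energy of -57.2 kcal/mol between the reactant and the product, each at its lowest located minimum, in electronic energy at M06-2X/def2-TZVP//B3LYP-D3(BJ)/def2-SVP in the gas phase.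

B: That leaves the second question. How far does each barrier of the series stand from the one at the geometry's own level?

A: Take them in the same order: from B3LYP-D3(BJ)/def2-SVP to M06-2X/6-31G(d)//B3LYP-D3(BJ)/def2-SVP the barrier, counted from the reactant at its lowest located minimum, moves by 0.7 kcal/mol: the two values count as about the same; both barriers are in electronic energy in the gas phase. Then, from B3LYP-D3(BJ)/def2-SVP to M06-2X/6-311+G(d,p)//B3LYP-D3(BJ)/def2-SVP the barrier, counted from the reactant at its lowest located minimum, moves by 0.8 kcal/mol: the two values count as about the same; both barriers are in electronic energy in the gas phase. And for the third, from B3LYP-D3(BJ)/def2-SVP to M06-2X/def2-TZVP//B3LYP-D3(BJ)/def2-SVP the barrier, counted from the reactant at its lowest located minimum, rises by 1.5 kcal/mol; both barriers are in electronic energy in the gas phase.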